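`C[C:3](c1ccccc1)=[N+:6]=[N-:8].N#C[C:9]#[CH:2]>>C[C@@:3]1(c2ccccc2)[N:6]=[N:8][C:9](C#N)=[CH:2]1` is the phenyl member and `CC(=O)[C:3](C)=[N+:6]=[N-:8].N#C[C:9]#[CH:2]>>CC(=O)[C@@:3]1(C)[N:6]=[N:8][C:9](C#N)=[CH:2]1` the acetyl member. One class holds both reactions shown: taken from left to right as drawn, either one is a 1,3-dipolar cycloaddition of a diazo compound to an alkyne.

Same in both: the alkyne `N#C[C:9]#[CH:2]` on the left-hand side, with hydrogen on its terminal carbon C2 and the cyano group on C9, and a diazo unit C3, N6, N8 whose carbon also carries a methyl group. Each right-hand side is one molecule, a five-membered ring of C3, N6, N8, C9 and C2. Two bonds are new there, C3-C2 and N8-C9, the same two in the phenyl member and the acetyl member. Nothing is gone outright. C3-N6 drops to a single bond, C2-C9 is triple on the left-hand side and double on the right-hand side, and the plus charge on N6 and the minus charge on N8 are gone. The one changed group is the other substituent on C3: a phenyl ring in the phenyl member, an acetyl group in the acetyl member, bound through its carbonyl carbon. It sits directly on C3, an atom whose bonds change, on both sides: on the left-hand side on the diazo carbon, on the right-hand side on the ring carbon that also holds the methyl group, N6 and C2.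

The reaction energies compared are electronic ones, from the single level B3LYP-D3(BJ)/def2-SVP; structures are not part of the comparison: reactants and products are the gas-phase ones in both media; right-hand side less left-hand side, taken between the separate, relaxed molecules of the two sides: that is either member's reaction energy; reaction energies are ranked with their signs, the more negative being the lower, and not ranked at 1.0 kcal/mol or less apart. In the gas phase the reaction energy of the phenyl member is -46.9 kcal/mol and that of the acetyl member -43.5 kcal/mol: the phenyl member is lower in reaction energy by 3.4 kcal/mol. The reaction energies in a conductor-like polarizable continuum model of acetonitrile are -48.2 kcal/mol (the phenyl member) and -43.8 kcal/mol (the acetyl member), so that the phenyl member lies 4.4 kcal/mol lower. The difference, the acetyl member's reaction energy less the phenyl member's, is what a formal exchange would cost or give: the acetyl member's reaction forwards together with the phenyl member's backwards. The shifts from the gas phase to the conductor-like model of acetonitrile are -1.3 kcal/mol (the phenyl member) and -0.3 kcal/mol (the acetyl member); the difference was +3.4 kcal/mol and becomes +4.4 kcal/mol: a change of 1.0 kcal/mol. Within the class (329 counted pairs from 315 reactions), the median shift of a reaction energy is 1.0 kcal/mol in size, the median change of a difference 0.6 kcal/mol; eight in ten differences change by 1.6 kcal/mol or less; a lower member can be named in the gas phase in 261 pairs: in the conductor-like model of acetonitrile the same member is lower in 227, the other in none, and the call is too close in 34; this pair is part of that count. Looking ahead to the next pair of this class, the difference in the gas phase serves as the estimate in the conductor-like model of acetonitrile, to within 1.6 kcal/mol eight times out of ten; the lower member stays the lower in 227 of 261 pairs that can be ranked; single reaction energies are shifted more, but less than twice as much: 1.0 kcal/mol against 0.6 kcal/mol in the median; what is measured is the change of medium, not the error of the continuum model. The rule, applied to this pair, misses by 1.0 kcal/mol, within the 1.6 kcal/mol allowed; in the gas phase as in the conductor-like model of acetonitrile, the lower reaction energy belongs to the phenyl member.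

How often such an estimate holds was counted on some computed cases of the class; for further cases it may hold less often.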